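`O=C1CC[N+:7](=[CH2:4])[N-:8]1.C1CC1[CH:6]=[CH2:2]>>O=C1CC[N:7]2[CH2:4][C@@H:6](C3CC3)[CH2:2][N:8]12`

`O=C1CC[N+:7](=[CH2:4])[N-:8]1.CNC(=O)[CH:6]=[CH2:2]>>CNC(=O)[C@H:6]1[CH2:4][N:7]2CCC(=O)[N:8]2[CH2:2]1`

As drawn, from left to right, either reaction is a 1,3-dipolar cycloaddition of an azomethine imine to an alkene.

One group separates the two reactions: on C6 of the alkene, the cyclopropyl member carries a cyclopropyl group and the methylcarbamoyl member a methylcarbamoyl group, bound through its carbonyl carbon. The dipole is the same molecule in both members. It is a five-membered ring of two adjacent nitrogens, two methylene groups and a carbonyl carbon. N7 carries the formal positive charge and is doubly bonded to the exocyclic methylene carbon C4; N8 carries the formal negative charge and is bonded to the carbonyl carbon. In each alkene, C6 bears the varied group and C2 is the unsubstituted methylene end. In both members two bonds form, C4-C6 and N8-C2, and none is drawn as breaking; C4-N7 drops to a single bond, and C6-C2 drops to a single bond. The varied group sits directly on C6, an atom at which a new bond forms. Each product is a bicycle of two five-membered rings sharing a nitrogen-nitrogen bond: the ring of the dipole and a new saturated ring, which carries the cyclopropyl or methylcarbamoyl group on a stereocentre as drawn.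

All barriers here come from one level, B3LYP-D3(BJ)/def2-SVP, in the gas phase; gaps of 1.0 kcal/mol or less are left uncalled; both members' barriers are counted from the separated molecules; no structure is optimised anew for the other kind of energy: geometries and harmonic frequencies are those of B3LYP-D3(BJ)/def2-SVP; the free energies are for 298.15 K, each molecule taken as an ideal gas at 1 atm; from two separated molecules a barrier in free energy also counts the free motion that is lost when the two move as one at the saddle point, which the electronic energy leaves out. The members are compared by their exo transition states, and the endo ones are left out. The barriers in electronic energy are 7.6 kcal/mol for the cyclopropyl member and 2.7 kcal/mol for the methylcarbamoyl member; between the two lies a gap of 4.9 kcal/mol, the methylcarbamoyl member being the lower. For the cyclopropyl member the barrier in free energy is 23.1 kcal/mol, for the methylcarbamoyl member it is 17.9 kcal/mol, a gap of 5.2 kcal/mol with the methylcarbamoyl member as the lower. The change from electronic energy to free energy moves the cyclopropyl member's barrier by +15.5 kcal/mol and the methylcarbamoyl member's by +15.2 kcal/mol; the gap, the methylcarbamoyl member's barrier less the cyclopropyl member's, goes from -4.9 kcal/mol to -5.2 kcal/mol: a move of 0.3 kcal/mol. Over 66 counted pairs, made of 96 reactions of this class, a barrier's move has a median size of 15.1 kcal/mol, a gap's move one of 0.5 kcal/mol, and eight of ten gaps move by no more than 1.0 kcal/mol; where the gap is called in electronic energy, in 42 pairs, the order holds in free energy in 38, turns in none and is too close to call in 4; this pair is one of those counted. Should a further pair of this class come up, the gap in electronic energy stands for the gap in free energy, give or take 1.0 kcal/mol in eight cases of ten; against a gap's 0.5 kcal/mol, a barrier's own median move is 15.1 kcal/mol: twice as much or more; the 1.0 kcal/mol comes from the spread of the gaps' moves and says nothing of the error of the harmonic treatment. This pair's gap moves by 0.3 kcal/mol, within the allowance of 1.0 kcal/mol; and the order stands: the lower barrier is the methylcarbamoyl member's in electronic energy and in free energy.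

How often such an estimate holds was counted on some computed cases of the class; for further cases it may hold less often.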